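`CC(=O)OC[CH2:3][C:6](=[O:7])[N-:1][O:4][C:9](C)=O`

Start with what you can read off the drawing. N1 carries the negative charge and sits between two oxygen-bearing neighbours: the carbonyl carbon C6 on one side, and O4 on the other. O4 is bonded to C9, the carbonyl carbon of an acetyl group. C6 also holds C3, a methylene carbon in a two-carbon chain that ends in an ester group. Here is the reaction as drawn: `CC(=O)OC[CH2:3][C:6](=[O:7])[N-:1][O:4][C:9](C)=O>>CC(=O)OC[CH2:3][N:1]=[C:6]=[O:7].C[C:9](=O)[O-:4]`

The step drawn here, read from left to right, is a Lossen rearrangement of an O-acyl hydroxamate anion to an isocyanate and a carboxylate ion.

What has to change? C3-C6 breaks, N1-O4 breaks and C3-N1 forms, while C6-N1 rises to a double bond.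

How hard should that be? The forecaster reasoned that a primary alkyl carbon such as C3 migrates less readily than an aryl group. It reasoned that the distant ester group should slightly disfavour the migration. The forecaster also argued that acetate is an excellent leaving group. It reasoned that the continuum should stabilise the developing carboxylate charge and so lower the barrier. As for the energy of the whole step, the forecaster reasoned that a weak nitrogen-oxygen bond is traded for a strong carbon-nitrogen double bond. It expected the stable isocyanate and the stabilised carboxylate to take the step downhill.

Now you need a convention: unless something else is named, an energy here is an electronic energy at ωB97M-V/def2-TZVP on geometries from B3LYP-D3(BJ)/ma-def2-SVP (with p functions on hydrogen) in a conductor-like polarizable continuum model of water, and a barrier is counted from the reactant at its lowest located minimum; the geometries were optimised in that medium too. The calculation places the saddle point at a barrier of 33.3 kcal/mol in electronic energy above the reactant at its lowest located minimum at ωB97M-V/def2-TZVP//B3LYP-D3(BJ)/ma-def2-SVP (with p functions on hydrogen) in a conductor-like polarizable continuum model of water. On that height, the blind forecast of 22.0 kcal/mol for the barrier in electronic energy above the reactant at its lowest located minimum at ωB97M-V/def2-TZVP//B3LYP-D3(BJ)/ma-def2-SVP (with p functions on hydrogen) in a conductor-like polarizable continuum model of water lies 11.3 kcal/mol under the calculated value.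

So what do you quote as the barrier? Take the kinds of energy one at a time. Zero-point energy comes first, and with it you have a barrier of 30.2 kcal/mol in electronic energy with zero-point energy above the reactant at its lowest located minimum at ωB97M-V/def2-TZVP//B3LYP-D3(BJ)/ma-def2-SVP (with p functions on hydrogen) in a conductor-like polarizable continuum model of water. Enthalpy comes next, as a barrier of 30.8 kcal/mol in enthalpy above the reactant at its lowest located minimum at ωB97M-V/def2-TZVP//B3LYP-D3(BJ)/ma-def2-SVP (with p functions on hydrogen) in a conductor-like polarizable continuum model of water. Free energy appears as a barrier of 29.6 kcal/mol in free energy (harmonic, 1 atm) above the reactant at its lowest located minimum at ωB97M-V/def2-TZVP//B3LYP-D3(BJ)/ma-def2-SVP (with p functions on hydrogen) in a conductor-like polarizable continuum model of water.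

What is the treatment of low modes after Grimme? Each vibration's entropy is placed between that of a harmonic oscillator and that of a free rotor, the softer the vibration the closer to the rotor, while zero-point energy and enthalpy stay harmonic. This treatment yields a barrier of 29.6 kcal/mol in free energy (low modes after Grimme, 1 atm) above the reactant at its lowest located minimum at ωB97M-V/def2-TZVP//B3LYP-D3(BJ)/ma-def2-SVP (with p functions on hydrogen) in a conductor-like polarizable continuum model of water.

And the standard state? Take the other one, and the harmonic treatment gives a barrier of 29.6 kcal/mol in free energy (harmonic, 1 M) above the reactant at its lowest located minimum at ωB97M-V/def2-TZVP//B3LYP-D3(BJ)/ma-def2-SVP (with p functions on hydrogen) in a conductor-like polarizable continuum model of water. Low modes after Grimme give a barrier of 29.6 kcal/mol in free energy (low modes after Grimme, 1 M) above the reactant at its lowest located minimum at ωB97M-V/def2-TZVP//B3LYP-D3(BJ)/ma-def2-SVP (with p functions on hydrogen) in a conductor-like polarizable continuum model of water.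

From where do you count? The path has a reactant end of its own. Counted from there, you find a barrier of 31.5 kcal/mol in electronic energy above the minimum at the reactant end of the path at ωB97M-V/def2-TZVP//B3LYP-D3(BJ)/ma-def2-SVP (with p functions on hydrogen) in a conductor-like polarizable continuum model of water.

Where does the step lead? The path ends with a reaction energy of -30.3 kcal/mol in electronic energy between the minima at the two ends of the path at ωB97M-V/def2-TZVP//B3LYP-D3(BJ)/ma-def2-SVP (with p functions on hydrogen) in a conductor-like polarizable continuum model of water. The same path shows a reaction energy of -34.8 kcal/mol in electronic energy between the minima at the two ends of the path at B3LYP-D3(BJ)/ma-def2-SVP (with p functions on hydrogen) in a conductor-like polarizable continuum model of water. The step carries a reaction energy of -24.2 kcal/mol in electronic energy between the separate, relaxed molecules of the two sides at ωB97M-V/def2-TZVP//B3LYP-D3(BJ)/ma-def2-SVP (with p functions on hydrogen) in a conductor-like polarizable continuum model of water. The blind forecast of -20.0 kcal/mol for the reaction energy in electronic energy between the separate, relaxed molecules of the two sides at ωB97M-V/def2-TZVP//B3LYP-D3(BJ)/ma-def2-SVP (with p functions on hydrogen) in a conductor-like polarizable continuum model of water lies 4.2 kcal/mol over the calculated value.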